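`C/[C:1](=[CH:2]/[CH:4]=[N:6]/c1ccoc1)[O:7][SiH:3](C)C>>C[C:1](/[CH:2]=[CH:4]\[N:6](c1ccoc1)[SiH:3](C)C)=[O:7]`

`CC/[N:6]=[CH:4]/[CH:2]=[C:1](/C)[O:7][SiH:3](C)C>>CC[N:6](/[CH:4]=[CH:2]\[C:1](C)=[O:7])[SiH:3](C)C`

Each of the two reactions drawn here, read from left to right, is a 1,5-shift of a silyl group from oxygen to nitrogen.

One group separates the two structures. The 3-furyl member carries on N6 a five-membered ring of four carbons and one oxygen, bonded to N6 through a ring carbon that has no bond to the ring oxygen. The ethyl member carries a two-carbon chain at that place. The rest of the drawing is the same in both. Each reactant is an open chain: N6 is double-bonded to C4, C4 is bonded to C2, C2 is double-bonded to C1, and C1 holds a methyl group and O7. O7 holds Si3, a silicon atom with one hydrogen and two methyl groups. Each reactant is a silyl enol ether whose chain ends in an imine. In both reactions the N6-Si3 bond forms and the O7-Si3 bond breaks. Along the chain, C1-O7 rises to a double bond, C2-C1 drops to a single bond, C4-C2 rises to a double bond and N6-C4 drops to a single bond. The changed group stands directly on N6, an atom that gains a bond. Each product is a methyl ketone with O7 as its carbonyl oxygen, and its N6 is bonded to C4, Si3 and the 3-furyl or ethyl group.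

All barriers here are electronic energies from one level, B3LYP-D3(BJ)/def2-SVP; the geometries come from the gas phase for both media; a barrier means, for both members, the height above the reactant at its lowest located minimum; a gap is called only where it is larger than 1.0 kcal/mol.

In the gas phase, the 3-furyl member has a barrier of 5.1 kcal/mol and the ethyl member one of 2.4 kcal/mol; the ethyl member's is the lower by 2.7 kcal/mol.

The 3-furyl member's barrier stands at 4.8 kcal/mol and the ethyl member's at 1.6 kcal/mol in a conductor-like polarizable continuum model of toluene; the gap is 3.2 kcal/mol, and the lower barrier is the ethyl member's.

The change from the gas phase to the conductor-like model of toluene moves the 3-furyl member's barrier by -0.3 kcal/mol and the ethyl member's by -0.8 kcal/mol; taken as the ethyl member's barrier less the 3-furyl member's, the gap is -2.7 kcal/mol in the gas phase and -3.2 kcal/mol in the conductor-like model of toluene, a move of 0.5 kcal/mol.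

With 64 pairs of 57 reactions of this class counted, by size, the median move is 0.6 kcal/mol for a barrier and 0.8 kcal/mol for a gap, and eight gaps of ten move by 1.3 kcal/mol or less; the order that is called in the gas phase, in 38 pairs, stands in the conductor-like model of toluene in 32, is turned round in none and is too close to call in 6; this pair is among those counted.

Where a further pair of the class comes in, the gap in the gas phase stands for the gap in the conductor-like model of toluene, give or take 1.3 kcal/mol in eight cases of ten; a barrier's own median move, 0.6 kcal/mol, does not exceed a gap's 0.8 kcal/mol; these numbers are on the change of medium alone, not on how true the continuum model is.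

Here the gap moves by 0.5 kcal/mol, which is within the allowance of 1.3 kcal/mol; the ethyl member has the lower barrier in the gas phase and in the conductor-like model of toluene alike: the order holds.

How often such an estimate holds was counted on some computed cases of the class; for further cases it may hold less often.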